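Before any number, what do the structures themselves show? The step as drawn is `C[C:1](=[O:8])[CH:5]=[C:4]=[O:6].c1coc([C:3]#[CH:2])c1>>C[c:1]1[o:8][c:3](-c2ccco2)[cH:2][c:4](=[O:6])[cH:5]1`. On the left, C1 carries a methyl group and the carbonyl oxygen O8. C1 is joined through C5, which bears one hydrogen, to the ketene carbon C4, which holds O6. In the alkyne, C3 carries a furan ring and C2 carries a hydrogen.

As drawn, from left to right, this step is a [4+2] cycloaddition of an alpha-oxoketene with an alkyne to a 4H-pyran-4-one.

Two bonds form: O8-C3 and C4-C2. The drawn product contains a six-membered ring.

What could be claimed before calculating? The forecaster reasoned that an alkyne should be a poorer partner than an alkene. It thought the furan ring should act as a helpful donor and lower the barrier. The forecaster expected a negative reaction energy because two pi bonds would be traded for two sigma bonds. It thought that using up the ketene and forming a pyranone ring conjugated with the furan should add to that.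

So how high is the climb, and measured how? What follows is electronic energy at ωB97M-V/def2-TZVP on geometries from B3LYP-D3(BJ)/def2-SVP in the gas phase wherever nothing else is named, with each barrier counted from the separated molecules. The reference value is a barrier in electronic energy above the separated molecules at ωB97M-V/def2-TZVP//B3LYP-D3(BJ)/def2-SVP in the gas phase that comes to 17.3 kcal/mol. The blind forecast of 21.0 kcal/mol for the barrier in electronic energy above the separated molecules at ωB97M-V/def2-TZVP//B3LYP-D3(BJ)/def2-SVP in the gas phase was 3.7 kcal/mol too high.

Does vibration disturb that value? Going from electronic energy to electronic energy with zero-point energy at B3LYP-D3(BJ)/def2-SVP in the gas phase moves the barrier, counted from the separated molecules, by 0.8 kcal/mol, which counts as about the same. The corrected count stands at a barrier in electronic energy with zero-point energy above the separated molecules at ωB97M-V/def2-TZVP//B3LYP-D3(BJ)/def2-SVP in the gas phase that comes to 18.1 kcal/mol. And heat content? Going from electronic energy to enthalpy at B3LYP-D3(BJ)/def2-SVP in the gas phase moves the barrier, counted from the separated molecules, by 0.5 kcal/mol, which counts as about the same. This count arrives at a barrier in enthalpy above the separated molecules at ωB97M-V/def2-TZVP//B3LYP-D3(BJ)/def2-SVP in the gas phase that comes to 17.8 kcal/mol.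

The free energy of activation is the free-energy gap between the chosen starting point and the saddle point, the quantity that enters a rate. Going from electronic energy to free energy (harmonic, 1 atm) at B3LYP-D3(BJ)/def2-SVP in the gas phase raises the barrier, counted from the separated molecules, by 12.7 kcal/mol. The harmonic treatment reaches a barrier in free energy (harmonic, 1 atm) above the separated molecules at ωB97M-V/def2-TZVP//B3LYP-D3(BJ)/def2-SVP in the gas phase that comes to 30.0 kcal/mol. What do the low modes do? Their treatment brings a barrier in free energy (low modes after Grimme, 1 atm) above the separated molecules at ωB97M-V/def2-TZVP//B3LYP-D3(BJ)/def2-SVP in the gas phase that comes to 31.2 kcal/mol. And the standard state? The harmonic route then stands at a barrier in free energy (harmonic, 1 M) above the separated molecules at ωB97M-V/def2-TZVP//B3LYP-D3(BJ)/def2-SVP in the gas phase that comes to 28.1 kcal/mol. The low-mode route arrives at a barrier in free energy (low modes after Grimme, 1 M) above the separated molecules at ωB97M-V/def2-TZVP//B3LYP-D3(BJ)/def2-SVP in the gas phase that comes to 29.3 kcal/mol.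

Must the count begin with the partners apart? How far from that zero does the complex lie? Counted from the complex of the two partners the barrier in electronic energy at B3LYP-D3(BJ)/def2-SVP in the gas phase is 6.2 kcal/mol higher than counted from the separated molecules. Keep basis-set superposition in mind: with a double-zeta basis, partners that sit close use each other's basis functions, so the complex and the saddle point both come out a few kcal/mol too low relative to the separated molecules.

Now take the complex as the zero in its own right. The calculation there has a barrier in electronic energy above the complex of the two partners at ωB97M-V/def2-TZVP//B3LYP-D3(BJ)/def2-SVP in the gas phase that comes to 21.3 kcal/mol. Its free-energy counterpart is a barrier in free energy (low modes after Grimme, 1 atm) above the complex of the two partners at ωB97M-V/def2-TZVP//B3LYP-D3(BJ)/def2-SVP in the gas phase that comes to 22.9 kcal/mol.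

Where does the step lead?

The separated molecules span a reaction energy of -59.3 kcal/mol in electronic energy between the separate, relaxed molecules of the two sides at ωB97M-V/def2-TZVP//B3LYP-D3(BJ)/def2-SVP in the gas phase. The blind forecast of -58.0 kcal/mol for the reaction energy in electronic energy between the separate, relaxed molecules of the two sides at ωB97M-V/def2-TZVP//B3LYP-D3(BJ)/def2-SVP in the gas phase was 1.3 kcal/mol too high, which counts as a hit. The path itself spans a reaction energy of -55.3 kcal/mol in electronic energy between the minima at the two ends of the path at ωB97M-V/def2-TZVP//B3LYP-D3(BJ)/def2-SVP in the gas phase. The same path also shows a reaction energy of -59.3 kcal/mol in electronic energy between the minima at the two ends of the path at B3LYP-D3(BJ)/def2-SVP in the gas phase.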